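Let us start with what hangs on the atoms that react. In `CC[CH:2]=[N+:6]=[N-:8]`, C2 carries an ethyl group and one hydrogen, and it is bonded to N6. N6 carries the formal positive charge and is bonded in turn to the terminal N8, which carries the formal negative charge. In `CS(=O)(=O)[C:9]#[N:7]`, C9 carries a methylsulfonyl group, whose sulfur also bears two oxygens and a methyl group, and C9 is triply bonded to the terminal N7. Neither C9 nor N7 carries a hydrogen.

On the other side of the arrow we draw `CC[C@@H:2]1[N:6]=[N:8][N:7]=[C:9]1S(C)(=O)=O`. Its ring holds five atoms. Going round it, C2 is bonded to N6, N6 to N8, N8 to N7, N7 to C9, and C9 back to C2. The ethyl group stays on C2 and the methylsulfonyl group stays on C9.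

Two bonds form: C2-C9 joins the two carbons, and N8-N7 joins the two terminal nitrogens. C2-N6 drops to a single bond. C9-N7 is drawn triple on the left and double on the right, and N6-N8 is drawn double on both sides.

The step drawn here, read from left to right, is a 1,3-dipolar cycloaddition of a diazo compound to a cyano group.

We fix our terms now, ahead of the walk along the path. Unless something else is named, an energy here is an electronic energy at B3LYP-D3(BJ)/def2-SVP in the gas phase and a barrier is counted from the complex of the two partners. By bond order is meant the Wiberg bond order in the IAO basis, by charge the IAO charge.

We put our finger on C2-C9 and N8-N7: once 1% of the stretch of the path in which the bonds change lies behind, the electronic energy at B3LYP-D3(BJ)/def2-SVP in the gas phase has come to 1.1 kcal/mol above the complex of the two partners; C2-C9 measures 2.51 Å (bond order 0.12), N8-N7 measures 2.89 Å (0.05).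

Where does the transition state lie? 33% of the stretch of the path in which the bonds change lies before the transition state.

How high does it stand? The calculation gives a barrier of 3.4 kcal/mol at B3LYP-D3(BJ)/def2-SVP in the gas phase, in electronic energy, above the complex of the two partners. Beside it stands a barrier of 6.2 kcal/mol at ωB97M-V/def2-TZVP//B3LYP-D3(BJ)/def2-SVP in the gas phase, in electronic energy, above the complex of the two partners.

How far have the two forming bonds moved in bond order at that saddle point? At the transition state the two forming bonds stand, on average, at 25% of their change in bond order; under 40% counts as early and over 60% as late, so it is early; the per cent of the stretch measures something else, the place on the way.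

Which of C2-C9 and N8-N7 has come further there? At the transition state, N8-N7 is less advanced than C2-C9.

Do the two bonds change together or one after the other? Along the path N8-N7 lags behind C2-C9. C2-C9 is half changed at 40% of the stretch of the path in which the bonds change, and N8-N7 is half changed at 71% of that stretch. Along the path the bonds change in one stage.

Now we return to the same two pairs of atoms, C2 with C9 and N8 with N7: once 49% of the stretch of the path in which the bonds change lies behind, the electronic energy at B3LYP-D3(BJ)/def2-SVP in the gas phase has come to 1.1 kcal/mol below the complex of the two partners; C2-C9 measures 1.73 Å (bond order 0.71), N8-N7 measures 2.45 Å (0.31).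

The point at 49% of that stretch is not the path's end: its energy stands 17.9 kcal/mol above the minimum at the product end of the path. For the whole step we have a -19.0 kcal/mol reaction energy at B3LYP-D3(BJ)/def2-SVP in the gas phase, in electronic energy, between the minima at the two ends of the path.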